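We write the step on the board: `C/[CH:6]=[CH:3]/[CH:5]=[CH:7]/Cl.CN(C)C(=O)C[CH:1]=[O:4]>>CN(C)C(=O)C[C@H:1]1[C@@H:6](C)[CH:3]=[CH:5][C@@H:7](Cl)[O:4]1`. The diene carries a methyl group on C6 and a chlorine on C7, and C3 and C5 link those two ends. In the other molecule C1 is the aldehyde carbon, doubly bonded to O4, and a methylene joins C1 to the dimethylamide group.

As drawn, from left to right, this step is a hetero-Diels-Alder reaction of a diene with a heterodienophile.

Two bonds form, C6-C1 and C7-O4. C1-O4 drops to a single bond. C6-C3 and C5-C7 drop to single bonds, and C3-C5 rises to a double bond. The product carries a six-membered ring that holds O4.

What height should we write down for this? The forecaster judged the aldehyde a simple aliphatic one. It reasoned that the amide offered the carbonyl no strong activation. One would then expect a barrier above those of activated carbonyls. The forecaster thought the chlorine on C7 would help. The methyl group on C6 was thought to slow things slightly. For the far side of the step, the forecaster reasoned that two pi bonds were traded for two sigma bonds, and that a new ring would make the step clearly exothermic. It expected less driving force than in an all-carbon case because the carbonyl pi bond given up was strong. It also expected chlorine and oxygen on one carbon to add driving force.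

Now we turn to the calculation. The level is ωB97M-V/def2-TZVP//B3LYP-D3(BJ)/def2-SVP in the gas phase, the energies are given in electronic energy and a barrier is counted from the separated molecules, unless something else is named. The calculation gives this step a 21.4 kcal/mol barrier above the separated molecules, in electronic energy at ωB97M-V/def2-TZVP//B3LYP-D3(BJ)/def2-SVP in the gas phase. The blind forecast of 25.0 kcal/mol for the barrier in electronic energy above the separated molecules at ωB97M-V/def2-TZVP//B3LYP-D3(BJ)/def2-SVP in the gas phase turned out 3.6 kcal/mol too high.

That is our first rung, and the ladder of energies goes on. The second rung carries a 23.8 kcal/mol barrier above the separated molecules, in electronic energy with zero-point energy at ωB97M-V/def2-TZVP//B3LYP-D3(BJ)/def2-SVP in the gas phase. Next on the board stands a 22.6 kcal/mol barrier above the separated molecules, in enthalpy at ωB97M-V/def2-TZVP//B3LYP-D3(BJ)/def2-SVP in the gas phase. Free energy is the following rung, and there we write a 38.5 kcal/mol barrier above the separated molecules, in free energy (harmonic, 1 atm) at ωB97M-V/def2-TZVP//B3LYP-D3(BJ)/def2-SVP in the gas phase. The treatment of the low modes comes next, and we note a 39.0 kcal/mol barrier above the separated molecules, in free energy (low modes after Grimme, 1 atm) at ωB97M-V/def2-TZVP//B3LYP-D3(BJ)/def2-SVP in the gas phase.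

The standard state of a free energy for dissolved molecules is the reference concentration at which each species is counted, a fixed number of moles per litre in place of a fixed pressure. On that reference we have a 36.7 kcal/mol barrier above the separated molecules, in free energy (harmonic, 1 M) at ωB97M-V/def2-TZVP//B3LYP-D3(BJ)/def2-SVP in the gas phase. Its partner with the low modes treated our second way is a 37.1 kcal/mol barrier above the separated molecules, in free energy (low modes after Grimme, 1 M) at ωB97M-V/def2-TZVP//B3LYP-D3(BJ)/def2-SVP in the gas phase.

Now to where the step leads. The path ends at a reaction energy of -20.5 kcal/mol between the minima at the two ends of the path, in electronic energy at ωB97M-V/def2-TZVP//B3LYP-D3(BJ)/def2-SVP in the gas phase. We also note a reaction energy of -20.2 kcal/mol between the minima at the two ends of the path, in electronic energy at B3LYP-D3(BJ)/def2-SVP in the gas phase. We next write a reaction energy of -29.0 kcal/mol between the separate, relaxed molecules of the two sides, in electronic energy at ωB97M-V/def2-TZVP//B3LYP-D3(BJ)/def2-SVP in the gas phase. On the reaction energy, the blind forecast of -20.0 kcal/mol for the reaction energy in electronic energy between the separate, relaxed molecules of the two sides at ωB97M-V/def2-TZVP//B3LYP-D3(BJ)/def2-SVP in the gas phase turned out 9.0 kcal/mol too high.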